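`C[C:5]#[N+:1][CH-:3][C:9](F)=[CH2:2]`

Note to self, for when I come back to this step. The bonds: C5-C2 forms, and that is the one new bond in `C[C:5]#[N+:1][CH-:3][C:9](F)=[CH2:2]>>C[C:5]1=[N:1][CH:3]=[C:9](F)[CH2:2]1`; the drawing has none that breaks. C3-C9 rises to a double bond and C9-C2 drops to a single bond. C5-N1 is drawn triple on the left and double on the right, and C3-N1 is drawn single on both sides.

Reading the left side as a chain: C5 carries the methyl group and is joined to N1, N1 to C3, C3 to C9, and C9 to the methylene end C2. N1 has the formal plus charge and C3 the formal minus charge. C9 carries the fluorine on both sides of the arrow. C3 keeps its one hydrogen and C2 its two. C5 and C2 are the two ends of the chain, four bonds apart, so a ring closes between them. Along the chain on the left, the bonds run triple, single, single, double. On the right, from C5 round to C2, they run double, single, double, single, and the new C5-C2 bond completes the ring. The ring as drawn on the right has five atoms, and the right side carries no formal charges.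

The step drawn here, read from left to right, is a 1,5-electrocyclisation of a C-vinyl nitrile ylide.

Two conventions for these notes. What follows is electronic energy at B3LYP-D3(BJ)/def2-SVP in the gas phase wherever nothing else is named, with each barrier counted from the minimum at the reactant end of the path. By bond order is meant the Wiberg bond order in the IAO basis, by charge the IAO charge.

The pair to watch along the path is C5 and C2, the two chain ends.

At 2% of the stretch of the path in which the bonds change the electronic energy at B3LYP-D3(BJ)/def2-SVP in the gas phase is 10.4 kcal/mol above the minimum at the reactant end of the path, with C5-C2 at 2.75 Å (bond order 0.14).

Where does the transition state lie? The transition state lies at 31% of the stretch of the path in which the bonds change.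

How high does the path go at that point? The step has a 14.5 kcal/mol barrier in electronic energy above the minimum at the reactant end of the path at B3LYP-D3(BJ)/def2-SVP in the gas phase. Beside it stands an 11.8 kcal/mol barrier in electronic energy above the minimum at the reactant end of the path at ωB97M-V/def2-TZVP//B3LYP-D3(BJ)/def2-SVP in the gas phase.

How far has the bond change come at the transition state? Judged by how far the bond change has come at the transition state, 26% (under 40% early, over 60% late), the transition state is early; the per cent of the stretch says where it lies on the way, which is another measure. The path runs in one stage.

At what point of the stretch does C5-C2 stand at the middle of its change? C5-C2 reaches half of its change at 50% of the stretch of the path in which the bonds change.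

C5 and C2 once more.

At 51% of the stretch of the path in which the bonds change the electronic energy at B3LYP-D3(BJ)/def2-SVP in the gas phase is 10.2 kcal/mol above the minimum at the reactant end of the path, with C5-C2 at 2.19 Å (bond order 0.56).

The point at 51% of that stretch is not the path's end: its energy stands 47.6 kcal/mol above the minimum at the product end of the path. The calculation finds a reaction energy in electronic energy between the minima at the two ends of the path at B3LYP-D3(BJ)/def2-SVP in the gas phase that comes to -37.4 kcal/mol. On the same geometries the more reliable ωB97M-V/def2-TZVP gives this step a reaction energy of -45.9 kcal/mol.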